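`C1COC([c:5]2[n:2][n:10][cH:4][n:8][n:6]2)O1.[CH:1]#[CH:11]>>C1COC([C@:5]23[N:2]=[N:10][C@H:4]([N:8]=[N:6]2)[CH:1]=[CH:11]3)O1`

`C1COC([c:5]2[n:2][n:10][cH:4][n:8][n:6]2)O1.C[C:1]#[CH:11]>>C[C:1]1=[CH:11][C@:5]2(C3OCCO3)[N:2]=[N:10][C@H:4]1[N:8]=[N:6]2`

Taken from left to right as drawn, each of the two reactions is a Diels-Alder reaction of an azine with an alkyne.

The single change between the two structures is the group on C1: the hydrogen member has a hydrogen there, the methyl member a methyl group. On the left-hand side of each reaction stand two molecules: a six-membered ring of four nitrogens and two carbons, with C5, N2, N10, C4, N8 and N6 in ring order, a dioxolanyl group on C5 and a hydrogen on C4; and an alkyne, with C1 triply bonded to C11. The right-hand side of each holds one bicyclic molecule, in which C4 and C5 are bridged three ways: by N10 and N2, by N8 and N6, and by C1 and C11. It has two bonds that the left-hand side lacks, C4-C1 and C5-C11. No pair of bonded atoms is gone. Among the atoms that stay bonded, C4-N8, N6-C5, C4-N10 and N2-C5 each drop to a single bond, N8-N6 and N10-N2 each rise to a double bond, and the triple bond C1-C11 becomes a double bond. The changed group stands on C1 on both sides, directly on an atom whose bonds change: on the right-hand side, that atom carries the new bond to C4.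

Either member's reaction energy is a difference between the separate, relaxed molecules of the two sides: right-hand side less left-hand side; a difference of 1.0 kcal/mol or less is too close to call; above that, the lower reaction energy is the more negative or less positive one; the four numbers rest on the structures optimised at B3LYP-D3(BJ)/def2-SVP; the four reaction energies are electronic energies, computed for the gas phase.

Taken at B3LYP-D3(BJ)/def2-SVP, the reaction energy is -43.7 kcal/mol in the hydrogen member's case and -41.2 kcal/mol in the methyl member's; the hydrogen member's reaction energy is the lower of the two, by 2.5 kcal/mol.

At ωB97M-V/def2-TZVP the hydrogen member shows a reaction energy of -42.7 kcal/mol, the methyl member one of -41.0 kcal/mol: a difference of 1.7 kcal/mol, and the hydrogen member lies lower.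

On paper, the methyl member's reaction forwards and the hydrogen member's backwards add up to an exchange, whose energy is the methyl member's reaction energy less the hydrogen member's.

Between B3LYP-D3(BJ)/def2-SVP and ωB97M-V/def2-TZVP the shifts in reaction energy are +1.0 kcal/mol for the hydrogen member, +0.2 kcal/mol for the methyl member; the difference reads +2.5 kcal/mol at B3LYP-D3(BJ)/def2-SVP and +1.7 kcal/mol at ωB97M-V/def2-TZVP and so changes by 0.8 kcal/mol.

For 100 counted pairs from 84 reactions of the class, the median shift of a reaction energy is 1.0 kcal/mol in size, the median change of a difference 0.9 kcal/mol; eight in ten differences change by 1.2 kcal/mol or less; a lower member can be named at B3LYP-D3(BJ)/def2-SVP in 82 pairs: at ωB97M-V/def2-TZVP the same member is lower in 71, the other in none, and the call is too close in 11; this pair is one of the pairs counted for the class.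

Looking ahead to the next pair of this class, no correction is applied: the difference at B3LYP-D3(BJ)/def2-SVP is taken over at ωB97M-V/def2-TZVP, and eight times out of ten that misses by 1.2 kcal/mol or less; the ranking is kept in 71 of 82 ranked pairs; a difference changes by 0.9 kcal/mol in the median, a reaction energy on its own shifts by 1.0 kcal/mol: more, though not twice as much; what is measured is the change of level, not the error of either level.

The rule, applied to this pair, misses by 0.8 kcal/mol, within the 1.2 kcal/mol allowed; the ranking is the same both times: the hydrogen member lies lower at B3LYP-D3(BJ)/def2-SVP and at ωB97M-V/def2-TZVP.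

How often such an estimate holds was counted on some computed cases of the class; for further cases it may hold less often.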